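The structures as drawn set the terms of this case. In `C[N-:3][N+:8]#[C:4]C(F)(F)F` a methyl group stands on N3, a trifluoromethyl group stands on C4, and N8 lies between these two atoms. N3 carries a formal negative charge and N8 a formal positive one. In `COC(=O)O[CH:9]=[C:6](C)C` the carbonate oxygen and a hydrogen stand on C9, while C6 carries two methyl groups. Two bonds must form, one at N3 and one at C4, and there are two ways to pair these atoms with C6 and C9.

On the methyl-bearing carbon at carbon path, `C[N-:3][N+:8]#[C:4]C(F)(F)F.COC(=O)O[CH:9]=[C:6](C)C>>COC(=O)O[C@H:9]1[N:3](C)[N:8]=[C:4](C(F)(F)F)[C:6]1(C)C`, C4-C6 forms and N3-C9 forms. On the methyl-bearing carbon at nitrogen path, `C[N-:3][N+:8]#[C:4]C(F)(F)F.COC(=O)O[CH:9]=[C:6](C)C>>COC(=O)O[C@H:9]1[C:4](C(F)(F)F)=[N:8][N:3](C)[C:6]1(C)C`, C4-C9 forms and N3-C6 forms. Each product is a five-membered ring built from N3, N8, C4, C6 and C9, and in each C6-C9 drops to a single bond and C4-N8 drops from a triple to a double bond. The two rings differ in their connections. The carbon that bears the carbonate oxygen stands beside nitrogen in one product and beside the carbon with the trifluoromethyl group in the other.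

The forecaster reasoned that the oxygen on C9 would polarise the double bond and leave C6 as the more nucleophilic alkene carbon. It reasoned that the trifluoromethyl group would make C4 the more electrophilic terminus, with N3 as the more nucleophilic one. The forecaster thought that matching these termini would pair C6 with C4 and C9 with N3. The forecaster argued that this pairing would also place a developing positive charge at C9 next to the stabilising oxygen. The forecaster judged that bonding C6 and its two methyl groups to N3 and its methyl would cost more than pairing C6 with C4. The forecaster expected that the methyl-bearing carbon at carbon path would have the lower barrier.

Unless the sentence names something else, read every energy as electronic energy at ωB97M-V/def2-TZVP on geometries from B3LYP-D3(BJ)/def2-SVP in the gas phase and every barrier as measured from the separated molecules. The blind forecast that the methyl-bearing carbon at carbon path would have the lower barrier does not hold: the barrier in electronic energy above the separated molecules at ωB97M-V/def2-TZVP//B3LYP-D3(BJ)/def2-SVP in the gas phase on the methyl-bearing carbon at carbon path, 7.2 kcal/mol, and that on the methyl-bearing carbon at nitrogen path, 7.9 kcal/mol, are about the same.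

What do the two saddle points look like? In each path the reacting atoms form a ring of five atoms at the transition state. Bond orders are Wiberg bond orders in the IAO basis, at B3LYP-D3(BJ)/def2-SVP. For the pairing of C6 with C4 and C9 with N3, C4-C6 has made 25% of its change in bond order at the transition state of the methyl-bearing carbon at carbon path, and N3-C9 has made 19% of its change in bond order. The alternative pairing joins C9 to C4 and C6 to N3: C4-C9 has made 27% of its change in bond order at the transition state of the methyl-bearing carbon at nitrogen path, and N3-C6 has made 20% of its change in bond order. Setting the two saddle points side by side, the two paths are about the same in the mean share of their change in bond order that the two forming bonds have made and the synchronicity, all at the transition state. As for their position along the reaction coordinate, the transition state is early in both paths.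

Back to the heights of these two saddle points: the barrier in electronic energy above the separated molecules at ωB97M-V/def2-TZVP//B3LYP-D3(BJ)/def2-SVP in the gas phase of the methyl-bearing carbon at nitrogen path and that of the methyl-bearing carbon at carbon path lie 0.7 kcal/mol apart, which counts as about the same. On this gap, the methyl-bearing carbon at carbon path and the methyl-bearing carbon at nitrogen path lie too close to name a winner. Turning to the two products, the reaction energy in electronic energy between the separate, relaxed molecules of the two sides at ωB97M-V/def2-TZVP//B3LYP-D3(BJ)/def2-SVP in the gas phase on the methyl-bearing carbon at carbon path, -77.3 kcal/mol, is lower than that on the methyl-bearing carbon at nitrogen path, -73.3 kcal/mol. A second pair of barriers comes from the level of the geometries themselves, and there the barrier in electronic energy above the separated molecules at B3LYP-D3(BJ)/def2-SVP in the gas phase on the methyl-bearing carbon at nitrogen path, 2.7 kcal/mol, is higher than that on the methyl-bearing carbon at carbon path, 0.9 kcal/mol.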